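I start with what is drawn. The diene is `C=CC(=C)F`, and with labels it reads `F[C:2]([CH:9]=[CH2:6])=[CH2:7]`. Fluorine sits on C2, an inner carbon of the four-carbon chain. C7 and C6 are the two methylene ends. The partner is `O=C1[CH:5]=[CH:8]C(=O)C(Cl)=C1`, a six-membered ring with two carbonyl groups. C8 and C5 each carry one hydrogen, and each is joined to a carbonyl carbon. The chlorine stands on the other double bond of that ring, away from the reacting atoms.

Now the bonds. C6-C8 forms and C7-C5 forms. C9-C2 rises to a double bond. C6-C9 drops to a single bond, C2-C7 drops to a single bond, and C8-C5 drops to a single bond. The reacting atoms make a ring of six at the transition state, endo. The product is `O=C1C=C(Cl)C(=O)[C@@H]2CC=C(F)C[C@H]12`.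

How high would one put the climb from the structures alone? The forecaster reasoned that the flanking carbonyl groups pull electron density out of the reacting double bond and let the diene attack readily. It thought that the chlorine adds to this pull by induction. The fluorine was expected to push and pull in near balance, so its effect on the barrier should be small. For the reaction energy, the forecaster argued that turning two pi bonds into two sigma bonds should release much energy, but it thought that lost conjugation in the quinone would temper the release.

I need a convention before any energy: unless something else is named, an energy here is an electronic energy at ωB97M-V/def2-TZVP on geometries from B3LYP-D3(BJ)/def2-SVP in the gas phase, and a barrier is counted from the separated molecules. The saddle point then comes out with a 14.3 kcal/mol barrier in electronic energy above the separated molecules at ωB97M-V/def2-TZVP//B3LYP-D3(BJ)/def2-SVP in the gas phase. On the height of the climb, the blind forecast of 16.0 kcal/mol for the barrier in electronic energy above the separated molecules at ωB97M-V/def2-TZVP//B3LYP-D3(BJ)/def2-SVP in the gas phase was 1.7 kcal/mol too high, which counts as a hit. The blind forecast of -32.0 kcal/mol for the reaction energy in electronic energy between the separate, relaxed molecules of the two sides at ωB97M-V/def2-TZVP//B3LYP-D3(BJ)/def2-SVP in the gas phase was 13.0 kcal/mol too high.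

That was one kind of energy. I go on through the others. Zero-point energy comes next: going from electronic energy to electronic energy with zero-point energy at B3LYP-D3(BJ)/def2-SVP in the gas phase raises the barrier, counted from the separated molecules, by 1.5 kcal/mol. Then enthalpy: going from electronic energy to enthalpy at B3LYP-D3(BJ)/def2-SVP in the gas phase moves the barrier, counted from the separated molecules, by 0.8 kcal/mol, which counts as about the same. Then free energy, where the calculation finds a 29.5 kcal/mol barrier in free energy (harmonic, 1 atm) above the separated molecules at ωB97M-V/def2-TZVP//B3LYP-D3(BJ)/def2-SVP in the gas phase.

The soft vibrations can be handled differently. After Grimme, the entropy of each vibration lies between that of a harmonic oscillator and that of a free rotor, closer to the rotor the softer the vibration, while zero-point energy and enthalpy stay harmonic. With that treatment I get a 30.1 kcal/mol barrier in free energy (low modes after Grimme, 1 atm) above the separated molecules at ωB97M-V/def2-TZVP//B3LYP-D3(BJ)/def2-SVP in the gas phase.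

What remains is the standard state. The harmonic value becomes a 27.6 kcal/mol barrier in free energy (harmonic, 1 M) above the separated molecules at ωB97M-V/def2-TZVP//B3LYP-D3(BJ)/def2-SVP in the gas phase. The same saddle point with the Grimme treatment has a 28.2 kcal/mol barrier in free energy (low modes after Grimme, 1 M) above the separated molecules at ωB97M-V/def2-TZVP//B3LYP-D3(BJ)/def2-SVP in the gas phase.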